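Which groups sit on and next to the reacting atoms of this step? The step is drawn as `CC(C)C[C@H:4]([CH3:9])[N+:5](C)(C)[O-:8]>>CC(C)C[CH:4]=[CH2:9].C[N:5](C)[OH:8]`.

The step drawn here, read from left to right, is a Cope elimination.

What does the reactant carry at those atoms? The reactant `CC(C)C[C@H:4]([CH3:9])[N+:5](C)(C)[O-:8]` is an amine oxide. N5 bears two methyl groups, a formal positive charge and O8, which bears a formal negative charge. C4 is a stereocentre, and its four substituents are N5, a hydrogen, an isobutyl group and the methyl carbon C9. One of the hydrogens on C9 is named H9. A chain of four bonds runs from O8 through N5, C4 and C9 to H9.

What stands on the product side? There are two molecules. The first, `[CH2:9]=[CH:4]CC(C)C`, is a terminal alkene with the isobutyl group on C4 and with C9 as its methylene end. The second, `C[N:5](C)[OH:8]`, is dimethylhydroxylamine, with the former H9 on O8 and with no formal charge on N5 or O8.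

Which bonds are gone, and which are new? C4-N5 breaks, which parts the two product molecules. H9-C9 breaks as well. H9-O8 forms, and it is the one new sigma bond of the step. C9-C4 rises to a double bond.

What becomes of the stereocentre? In the alkene, C4 is a doubly bonded carbon with one hydrogen, and it is a stereocentre no more.

Throughout this class one molecule becomes two; for both reaction energies the reactant side's energy is taken off the product side's: a difference between the separate, relaxed molecules of the two sides; everything here is at B3LYP-D3(BJ)/def2-SVP in the gas phase, the geometries and harmonic frequencies too; 298.15 K, every species an ideal gas at 1 atm. The correction of this step is -16.2 kcal/mol: its reaction energy is 6.3 kcal/mol in electronic energy and -9.9 kcal/mol in free energy. One molecule ends as two, so vibration has turned into free motion: the entropy term alone comes to -13.4 kcal/mol; zero-point energy and thermal enthalpy make up the other -2.8 kcal/mol of the correction. Whatever the class, over 8,144 computed steps in which one molecule becomes two, the largest with 24 non-hydrogen atoms, the correction has a median of -15.1 kcal/mol, and four in five lie between -17.1 kcal/mol and -13.3 kcal/mol; a step of an unknown class can go by this: take 15.1 kcal/mol off its electronic reaction energy, give or take 2.0 kcal/mol. The margin is too narrow for some kinds of splitting, though, which take off about 18 kcal/mol. The 66 steps counted for this class have their median correction at -17.1 kcal/mol, and four in five of the corrections lie between -18.4 kcal/mol and -16.2 kcal/mol; the step told here stands at the upper end of that range. To estimate the reaction energy in free energy of a further step of this class, take 17.1 kcal/mol off its electronic reaction energy and allow 1.3 kcal/mol (how far that range reaches from its median); what the margin covers is the correction's spread, not the error of a reaction energy. On this step the coarser rule gives -8.8 kcal/mol against -9.9 kcal/mol computed: 1.1 kcal/mol apart, inside the coarser rule's margin of 2.0 kcal/mol. With the class known, 6.3 kcal/mol less 17.1 kcal/mol comes to -10.8 kcal/mol, which leaves 0.9 kcal/mol to the computed -9.9 kcal/mol, inside the class's margin of 1.3 kcal/mol; on this step the class's rule is the closer of the two.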